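Start with what sits where in `C[C:9](=O)[O:6]/[CH:8]=[C:4](/OC(F)(F)F)[C:7](C)=[O:2]>>C[C:9](=O)[O:2]/[C:7](C)=[C:4](/OC(F)(F)F)[CH:8]=[O:6]`. On the left the acetyl carbon C9 is bonded to O6, and O6 sits on the CH carbon C8. C8 is double-bonded to C4, which carries the trifluoromethoxy group. Next to C4 stands C7, a ketone carbon with a methyl group and the carbonyl oxygen O2. On the right the acetyl group sits on O2, and O6 is an aldehyde oxygen on C8. So O2-C9 forms and O6-C9 breaks. C8-O6 rises to a double bond, C7-C4 rises to a double bond, O2-C7 drops to a single bond and C4-C8 drops to a single bond. The step drawn here, read from left to right, is a 1,5-shift of an acyl group between the two oxygens of an enol ester of a 1,3-dicarbonyl compound.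

The forecaster pictured C9 as the electrophile and O2 as the nucleophile. O2 would attack C9 and build a real bond to it first. C9 would take on partly tetrahedral character on the way. Only then would O6-C9 lengthen decisively. That would make the path run in two stages through one saddle point. The forecaster argued that the barrier would have to pay for C9 distorting toward tetrahedral while both oxygen bonds stand partial. With a free ketone traded for a free aldehyde, the transition state should sit near the middle of the way.

Turning to the calculation, unless the sentence names something else, read every energy as electronic energy at B3LYP-D3(BJ)/def2-SVP in the gas phase and every barrier as measured from the minimum at the reactant end of the path. By bond order is meant the Wiberg bond order in the IAO basis, by charge the IAO charge.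

Take C9 between its two oxygens, O2 and O6: 26% of the way along the stretch of the path in which the bonds change, the electronic energy at B3LYP-D3(BJ)/def2-SVP in the gas phase lies 7.0 kcal/mol above the minimum at the reactant end of the path; O2-C9 measures 2.07 Å (bond order 0.16), O6-C9 measures 1.52 Å (0.75).

Where does the transition state lie? The transition state is reached at 49% of the stretch of the path in which the bonds change. Its position: the blind forecast that the transition state would be central holds: early or late is judged here by the bond orders: on average the two forming and breaking bonds have come 50% of their way at the transition state (early under 40%, late over 60%), which makes it central; the place on the way, in per cent of the stretch, is a second measure.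

Do O2-C9 and O6-C9 change together or one after the other? O2-C9 reaches half of its change at 53% of the stretch of the path in which the bonds change, and O6-C9 reaches half of its change at 46% of that stretch. The blind forecast that O2-C9 would change before O6-C9 along the path is one that the numbers lean against: they put O6-C9 ahead, though not by enough on every measure for a firm call. For the profile, the forecast that the path would run in two stages does not hold: the path has a single stage.

How high is the climb to the transition state? The calculation comes to a barrier that comes to 15.2 kcal/mol above the minimum at the reactant end of the path, in electronic energy at ωB97M-V/def2-TZVP//B3LYP-D3(BJ)/def2-SVP in the gas phase. Beside it stands a barrier that comes to 12.6 kcal/mol above the minimum at the reactant end of the path, in electronic energy at B3LYP-D3(BJ)/def2-SVP in the gas phase. The blind forecast of 28.0 kcal/mol for the barrier in electronic energy above the minimum at the reactant end of the path at B3LYP-D3(BJ)/def2-SVP in the gas phase lies 15.4 kcal/mol over the calculated value.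

Back to O2, O6 and C9: 99% of the way along the stretch of the path in which the bonds change, the electronic energy at B3LYP-D3(BJ)/def2-SVP in the gas phase lies 2.0 kcal/mol above the minimum at the reactant end of the path; O2-C9 measures 1.43 Å (bond order 0.88), O6-C9 measures 2.41 Å (0.05). At 99% of that stretch the path is not yet at its end: the energy there lies 2.4 kcal/mol above the minimum at the product end of the path. The step has a reaction energy that comes to -0.4 kcal/mol between the minima at the two ends of the path, in electronic energy at B3LYP-D3(BJ)/def2-SVP in the gas phase.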